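The step is drawn as `CC(=O)[CH:5]=[N+:2]=[N-:6].CCC(=O)/[CH:8]=[CH:3]/C>>CCC(=O)[C@@H:8]1[C@@H:5](C(C)=O)[N:2]=[N:6][C@H:3]1C`. On the left, an acetyl group sits on C5, the carbon end of the diazo unit, which runs on through N2 to the terminal N6. C5 also carries one hydrogen. In the second partner, C8 and C3 are joined by the double bond: C8 bears a propanoyl group, and C3 bears a methyl group. Neither nitrogen carries a substituent.

As drawn, from left to right, this step is a 1,3-dipolar cycloaddition of a diazo compound to an alkene.

C5-C8 forms and N6-C3 forms in the same step. C5-N2 drops to a single bond, and so does C8-C3. The product is a ring of five atoms holding a nitrogen-nitrogen double bond, with the acetyl, propanoyl and methyl groups on its three ring carbons.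

From these structures the forecaster reasoned that the acetyl group would pull electron density out of the dipole and weaken its main orbital interaction with the alkene. The forecaster argued that both partners should be electron-poor. It reasoned that joining C5 to C8 should run against the electronic preference, since C3 would be the more electrophilic position. It expected these features to raise the barrier above that of the unsubstituted parent reaction. The forecaster expected a clearly downhill reaction, since two pi bonds would be traded for two sigma bonds and a ring would form. It expected the acyl stabilization of the starting dipole to temper that release.

How high, then, is the barrier, and from where is it counted? The setting, unless another is named: electronic energy, ωB97M-V/def2-TZVP//B3LYP-D3(BJ)/def2-SVP, the gas phase, with a barrier measured from the separated molecules. The calculation finds a barrier of 17.8 kcal/mol above the separated molecules, in electronic energy at ωB97M-V/def2-TZVP//B3LYP-D3(BJ)/def2-SVP in the gas phase. The blind forecast of 24.0 kcal/mol for the barrier in electronic energy above the separated molecules at ωB97M-V/def2-TZVP//B3LYP-D3(BJ)/def2-SVP in the gas phase proved 6.2 kcal/mol too high.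

That count starts from the two molecules apart. The partners can also meet in a complex at the reactant end of the path, and this minimum is a second starting point. Measured there, the climb comes to a barrier of 24.3 kcal/mol above the complex of the two partners, in electronic energy at ωB97M-V/def2-TZVP//B3LYP-D3(BJ)/def2-SVP in the gas phase. Counted from the complex of the two partners the barrier in electronic energy at B3LYP-D3(BJ)/def2-SVP in the gas phase is 9.1 kcal/mol higher than counted from the separated molecules. One caution: in a basis of this size each partner borrows the other's basis functions once the two are close, which lowers the complex and the transition state by a few kcal/mol against the separated molecules (basis-set superposition).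

The next question is the level of theory, with the structures left untouched. With the saddle point and the minima on both sides kept as optimised at B3LYP-D3(BJ)/def2-SVP, the barrier in electronic energy above the separated molecules in the gas phase comes to 13.1 kcal/mol at B3LYP-D3(BJ)/def2-SVP, 14.8 kcal/mol at M06-2X/6-31G(d), 12.2 kcal/mol at PBE0-D3(BJ)/def2-SVP, 15.1 kcal/mol at PBE0-D3(BJ)/def2-TZVP and 17.8 kcal/mol at ωB97M-V/def2-TZVP. Each of these values can be set against the level at which the structures were optimised. Set against B3LYP-D3(BJ)/def2-SVP, M06-2X/6-31G(d)//B3LYP-D3(BJ)/def2-SVP raises the barrier, counted from the separated molecules, by 1.7 kcal/mol; both barriers are in electronic energy in the gas phase. Next, set against B3LYP-D3(BJ)/def2-SVP, PBE0-D3(BJ)/def2-SVP//B3LYP-D3(BJ)/def2-SVP moves the barrier, counted from the separated molecules, by 0.9 kcal/mol: the two values count as about the same; both barriers are in electronic energy in the gas phase. Then, set against B3LYP-D3(BJ)/def2-SVP, PBE0-D3(BJ)/def2-TZVP//B3LYP-D3(BJ)/def2-SVP raises the barrier, counted from the separated molecules, by 2.0 kcal/mol; both barriers are in electronic energy in the gas phase.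

Four continuum media remain. First, the barrier, counted from the separated molecules, moves by 0.9 kcal/mol on the way from the gas phase into a conductor-like polarizable continuum model of toluene, at B3LYP-D3(BJ)/def2-SVP, in electronic energy: the two values count as about the same. With the other model of that solvent, the barrier, counted from the separated molecules, rises by 1.2 kcal/mol on the way from the gas phase into the SMD (solvation model based on density) continuum model of toluene, at B3LYP-D3(BJ)/def2-SVP, in electronic energy. Moving to the second solvent, the barrier, counted from the separated molecules, rises by 1.7 kcal/mol on the way from the gas phase into a conductor-like polarizable continuum model of acetonitrile, at B3LYP-D3(BJ)/def2-SVP, in electronic energy. Its other model closes the series: the barrier, counted from the separated molecules, moves by 1.0 kcal/mol on the way from the gas phase into the SMD (solvation model based on density) continuum model of acetonitrile, at B3LYP-D3(BJ)/def2-SVP, in electronic energy: the two values count as about the same.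

Beyond the saddle point the path reaches the product. The path ends with a reaction energy of -21.3 kcal/mol between the minima at the two ends of the path, in electronic energy at ωB97M-V/def2-TZVP//B3LYP-D3(BJ)/def2-SVP in the gas phase. The same two minima show a reaction energy of -13.1 kcal/mol between the minima at the two ends of the path, in electronic energy at B3LYP-D3(BJ)/def2-SVP in the gas phase. The comparison of the two sides yields a reaction energy of -31.7 kcal/mol between the separate, relaxed molecules of the two sides, in electronic energy at ωB97M-V/def2-TZVP//B3LYP-D3(BJ)/def2-SVP in the gas phase. The blind forecast of -30.0 kcal/mol for the reaction energy in electronic energy between the separate, relaxed molecules of the two sides at ωB97M-V/def2-TZVP//B3LYP-D3(BJ)/def2-SVP in the gas phase proved 1.7 kcal/mol too high, which counts as a hit.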